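Let us start with what is drawn on the board. One partner is `[CH2:3]=[N+:8]=[N-:2]`: a methylene carbon, C3, joined to the central nitrogen N8, which carries the formal positive charge, and then the terminal nitrogen N2 with the formal negative charge. The other is `C/[CH:1]=[CH:9]/OC`: a carbon-carbon double bond in which C9 bears the methoxy group and C1 bears the methyl group. In the product `CO[C@@H:9]1[N:2]=[N:8][CH2:3][C@H:1]1C` C3-C1 forms and N2-C9 forms, so a ring closes. The reacting atoms form a ring of five atoms at the transition state.

How high is the climb? The forecaster reasoned that the oxygen pushes density onto C1 and, probably mistakenly, that the given pairing of ends suits the polarization of both partners; in the usual picture C3 and C1 are both nucleophilic ends. It thought that both partners carry plenty of electron density, so the orbital match should be weaker than with a poorer alkene. The two substituents on the alkene were expected to push the barrier up against the parent alkene. For the reaction energy the forecaster argued that two pi bonds are traded for two sigma bonds, which should release a lot of energy. It expected the lost conjugation between oxygen and alkene to trim that release somewhat.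

Here we fix our convention: barriers are counted from the separated molecules; unless something else is named they are given in electronic energy, in the gas phase, at ωB97M-V/def2-TZVP//B3LYP-D3(BJ)/def2-SVP. With that convention we write down a barrier in electronic energy above the separated molecules at ωB97M-V/def2-TZVP//B3LYP-D3(BJ)/def2-SVP in the gas phase that comes to 21.1 kcal/mol. On the height of the climb, the blind forecast of 15.0 kcal/mol for the barrier in electronic energy above the separated molecules at ωB97M-V/def2-TZVP//B3LYP-D3(BJ)/def2-SVP in the gas phase came out 6.1 kcal/mol too low. The blind forecast of -38.0 kcal/mol for the reaction energy in electronic energy between the separate, relaxed molecules of the two sides at ωB97M-V/def2-TZVP//B3LYP-D3(BJ)/def2-SVP in the gas phase came out 0.2 kcal/mol too low, which counts as a hit.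

Now we change the kind of energy, one rung at a time. Zero-point energy is the vibrational energy that a molecule keeps even in its lowest vibrational state. Going from electronic energy to electronic energy with zero-point energy at B3LYP-D3(BJ)/def2-SVP in the gas phase raises the barrier, counted from the separated molecules, by 1.4 kcal/mol. For the enthalpy, going from electronic energy to enthalpy at B3LYP-D3(BJ)/def2-SVP in the gas phase moves the barrier, counted from the separated molecules, by 0.6 kcal/mol, which counts as about the same. The free energy is the next rung, and here we have a barrier in free energy (harmonic, 1 atm) above the separated molecules at ωB97M-V/def2-TZVP//B3LYP-D3(BJ)/def2-SVP in the gas phase that comes to 33.6 kcal/mol. With the other treatment of the low modes the same saddle point shows a barrier in free energy (low modes after Grimme, 1 atm) above the separated molecules at ωB97M-V/def2-TZVP//B3LYP-D3(BJ)/def2-SVP in the gas phase that comes to 33.8 kcal/mol. Changing the standard state leaves us with a barrier in free energy (harmonic, 1 M) above the separated molecules at ωB97M-V/def2-TZVP//B3LYP-D3(BJ)/def2-SVP in the gas phase that comes to 31.7 kcal/mol.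

Finally, from where do we count? The two partners can form a complex, and from that zero the calculation finds a barrier in electronic energy above the complex of the two partners at ωB97M-V/def2-TZVP//B3LYP-D3(BJ)/def2-SVP in the gas phase that comes to 23.2 kcal/mol.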